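In `C[SiH:5](C)[CH2:1]/[CH:2]=[CH:8]/c1ccc(Cl)cc1>>C[SiH:5](C)[C@@H:8](c1ccc(Cl)cc1)[CH:2]=[CH2:1]`, the bond Si5-C8 has to be made and the bond Si5-C1 has to be broken. As drawn, from left to right, this step is a 1,3-silyl shift of an allylsilane. A single molecule reacts, and the product is an isomer of the reactant `C[SiH:5](C)[CH2:1]/[CH:2]=[CH:8]/c1ccc(Cl)cc1`. The silicon atom Si5 carries two methyl groups and one hydrogen atom in both structures, and it remains bonded to all three across the arrow. Its fourth bond is the one that changes partner: on the left it goes to C1, on the right to C8. The carbon chain of the reactant consists of three atoms. C1 is a methylene carbon bonded to silicon, C2 is a carbon bearing one hydrogen, and C8 is a carbon bearing one hydrogen and an aryl group. That aryl group is a benzene ring with a chlorine atom para to its point of attachment, and it stays on C8 on both sides of the arrow. The double bond of the reactant lies between C2 and C8 and is drawn trans, with C1 and the aryl ring on opposite sides. Two further bonds of the chain change along with the two at silicon. C1-C2 rises to a double bond. C2-C8 drops to a single bond. The double bond thus shifts by one position along the chain, while the silicon passes from one end of the chain to the other. C2 has a bond to silicon on neither side of the arrow and keeps its one hydrogen. C1 ends as the terminal methylene carbon of a vinyl group. C8 ends as a saturated carbon bearing four different groups: the hydrogen, the aryl ring, the vinyl group and the dimethylsilyl group. The product is drawn with one defined configuration at this centre, which is both allylic and benzylic. A bond's progress is the share made of its change in Wiberg bond order from end to end of the path; the energies, electronic, in the gas phase, at B3LYP-D3(BJ)/def2-SVP, count from the minimum at the reactant end of the path. This step's barrier is 47.9 kcal/mol and its reaction energy +5.7 kcal/mol. The saddle point in numbers: Si5-C8 2.40 Å (bond order 0.22) and Si5-C1 2.46 Å (bond order 0.18). 54%: so far, on the mean, the two forming and breaking bonds have come at the saddle point; over 45 steps of the class, computed alike, the median is 52%, and the middle eight tenths run from 50% to 54%: this step lies at the upper edge of that span, within a point of its end. These steps split at their median reaction energy, +4.2 kcal/mol: the less uphill half has its saddle points at a median of 51%, the other half at 53%: in this class the bonds have come less far at the saddle points of the less uphill steps; this step is of the more uphill half. Three classes, computed alike and ordered by their median reaction energies, each with that median and, behind it, the median of how far the bonds have come at its saddle points: a 1,3-dipolar cycloaddition of a sulfine (a thiocarbonyl oxide) to an alkyne, 524 steps: -57.1 kcal/mol, 30%; a [2,3]-sigmatropic rearrangement of an allylic sulfoxide or selenoxide (the Mislow-Evans type), 43 steps: -10.6 kcal/mol, 45%; this step's class, 45 steps: +4.2 kcal/mol, 52%. Over the steps of this step's class the bond in Si5-C8's place is the further along at the saddle point in 0 of every 100, the one in Si5-C1's place in 100; in 0 the two are level or no call can be made; in this step Si5-C1 is the further along. Eight of ten or more of the steps of this step's class keep within 2 points of its median; allow for as much on a next step of the class; less far the less uphill that next step is. At the more reliable ωB97M-V/def2-TZVP the median reaction energy for the 1,3-dipolar cycloaddition of a sulfine to an alkyne would be about -49 kcal/mol in place of -57.1 kcal/mol. At ωB97M-V/def2-TZVP the median reaction energy for the [2,3]-sigmatropic rearrangement of an allylic sulfoxide or selenoxide would be about -2 kcal/mol in place of -10.6 kcal/mol. In solution an allylic sulfoxide is as a rule more stable than its sulfenate, so that rearrangement usually runs slightly uphill.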